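The bonds that have to be made and broken carry their atom labels in `[BH3-:1][NH3+:3].COC/[CH:5]=[N:9]/c1ccccc1>>[BH2:1][NH2:3].COC[CH2:5][NH:9]c1ccccc1`. As drawn, from left to right, this step is a transfer of two hydrogens from an amine borane to an imine. Two bonds form, H3-N9 and H1-C5, and two break, H3-N3 and B1-H1. The amine borane consists of one boron atom, B1, and one nitrogen atom, N3, joined by a single bond. B1 carries three hydrogens, among them H1, and has a formal negative charge. N3 also carries three hydrogens, among them H3, and has a formal positive charge. Carbon appears nowhere in this molecule.

The imine has no formal charge, and its reacting centre is the double bond between C5 and N9. C5 carries one hydrogen and a methoxymethyl group, which places the ether oxygen one carbon away from C5. N9 carries a phenyl ring and has no hydrogen. As drawn, the methoxymethyl group and the phenyl ring lie on opposite sides of the C5-N9 double bond.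

The two hydrogens start on different atoms and end on different atoms: H1 passes from B1 to C5, and H3 passes from N3 to N9. C5-N9 drops to a single bond. In the new amine, C5 is a methylene carbon bearing the former H1, and N9 bears the former H3 beside its phenyl ring. The boron-nitrogen product has B1 still joined to N3, with two hydrogens on each of these atoms and a formal charge on neither.

Electronic energies in the gas phase, barriers from the complex of the two partners; both levels on geometries from B3LYP-D3(BJ)/def2-SVP. The two molecules first bind to a complex that lies 13.6 kcal/mol below them at B3LYP-D3(BJ)/def2-SVP; from the separated molecules the saddle point stands at 1.3 kcal/mol: the barriers here count from the complex, where the climb starts. The depth of the complex is no sharp number here: in a double-zeta basis close partners borrow each other's basis functions, and that lowers both the complex and the transition state by a few kcal/mol against the separated molecules. This step's barrier reads 14.9 kcal/mol at B3LYP-D3(BJ)/def2-SVP and 17.5 kcal/mol at B3LYP-D3(BJ)/def2-TZVP, a move by +2.6 kcal/mol. Its class, 55 steps computed alike, has a median of +1.9 kcal/mol for that change, with eight of ten from +1.0 kcal/mol to +2.6 kcal/mol: this step lies at the upper edge of that span. For a next step of this class computed alike: add the class's median to the barrier at B3LYP-D3(BJ)/def2-SVP and allow for 0.9 kcal/mol: in eight of ten or more of these steps the sum lay that near the barrier at B3LYP-D3(BJ)/def2-TZVP. For this step too the sum came within the allowance: 16.8 kcal/mol, 0.7 kcal/mol from its barrier at B3LYP-D3(BJ)/def2-TZVP; with nothing added the two barriers lie 2.6 kcal/mol apart; this step is one of the 55 steps counted.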